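`[CH2:4]=[CH:8][CH:9]=[CH2:6].Brc1ccc(C[CH:3]=[O:5])cc1`

What does a chlorine on C6 do to the barrier of this ring closure?

Let us begin with what the drawings show. The hydrogen member is `[CH2:4]=[CH:8][CH:9]=[CH2:6].Brc1ccc(C[CH:3]=[O:5])cc1>>Brc1ccc(C[C@@H:3]2[CH2:4][CH:8]=[CH:9][CH2:6][O:5]2)cc1`. The chloro member is `Cl/[CH:6]=[CH:9]/[CH:8]=[CH2:4].Brc1ccc(C[CH:3]=[O:5])cc1>>Cl[C@@H:6]1[CH:9]=[CH:8][CH2:4][C@H:3](Cc2ccc(Br)cc2)[O:5]1`. In each, the four-carbon chain C4, C8, C9, C6 meets the aldehyde group, C3 and O5. C3 carries a methylene linked to a bromophenyl ring in both members. C4-C3 and C6-O5 form, and the reacting atoms make a ring of six atoms at the transition state, endo in both members. C8-C9 rises to a double bond, while C4-C8, C9-C6 and C3-O5 each drop to a single bond.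

The one change is the group on C6: a hydrogen in one member, a chlorine in the other. That group stands directly on an atom that gains a bond, C6-O5.

What might one predict from the structures alone? The forecaster reasoned that the chlorine would pull electron density out of the diene through the bonds and that its lone pairs would give back less. It reasoned that the diene would then donate less into an already weak carbonyl acceptor, which should mean a net deactivation. The forecaster concluded that the hydrogen member would have the lower barrier, with the chloro member above it by a margin it put a figure on.

Here the level is ωB97M-V/def2-TZVP//B3LYP-D3(BJ)/def2-SVP in the gas phase, energies are told in electronic energy and a barrier is measured from the separated molecules, save where something else is named. On the direction of the effect, the blind forecast that the hydrogen member would have the lower barrier does not hold: the barrier in electronic energy above the separated molecules at ωB97M-V/def2-TZVP//B3LYP-D3(BJ)/def2-SVP in the gas phase for the chloro member, 21.8 kcal/mol, is lower than that for the hydrogen member, 23.8 kcal/mol. The blind forecast of 1.5 kcal/mol for the gap by which the hydrogen member would lie below the other, both barriers taken in electronic energy above the separated molecules at ωB97M-V/def2-TZVP//B3LYP-D3(BJ)/def2-SVP in the gas phase, came out 3.5 kcal/mol too large. Each member has its own barrier, and the barrier in electronic energy above the separated molecules at ωB97M-V/def2-TZVP//B3LYP-D3(BJ)/def2-SVP in the gas phase of the chloro member lies 2.0 kcal/mol below that of the hydrogen member.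

Now take the two transition states side by side, one bond at a time. Begin at the changed atom, with C6-O5: C6-O5 at the transition state of the chloro member, 2.16 Å, is longer than that bond at the transition state of the hydrogen member, 2.07 Å. The other forming bond is C4-C3: C4-C3 at the transition state of the hydrogen member, 2.02 Å, is longer than that bond at the transition state of the chloro member, 1.93 Å.

You will also want to know how far each bond has come. For that measure, bond orders are Wiberg bond orders in the IAO basis, at B3LYP-D3(BJ)/def2-SVP. The mean share of their change in bond order that the two forming bonds have made at the transition state of the hydrogen member, 42%, and that at the transition state of the chloro member, 39%, are about the same. Within the chloro member, C4-C3 is further along than C6-O5 at the transition state of the chloro member. On how evenly the two bonds change, the synchronicity at the transition state of the chloro member, 0.65, is smaller than that at the transition state of the hydrogen member, 0.83. Placed along the path, the transition state of the hydrogen member is central, and the transition state of the chloro member is early.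

Then there is the place where the step ends: the reaction energy in electronic energy between the separate, relaxed molecules of the two sides at ωB97M-V/def2-TZVP//B3LYP-D3(BJ)/def2-SVP in the gas phase for the chloro member, -30.0 kcal/mol, is lower than that for the hydrogen member, -28.8 kcal/mol. One further pair of barriers belongs here too. The barrier in electronic energy above the separated molecules at B3LYP-D3(BJ)/def2-SVP in the gas phase for the chloro member, 15.2 kcal/mol, is lower than that for the hydrogen member, 17.4 kcal/mol.

Does the C6-O5 distance at the transition state go along with the barrier in this pair?

In this pair the lower barrier in electronic energy above the separated molecules at ωB97M-V/def2-TZVP//B3LYP-D3(BJ)/def2-SVP in the gas phase goes with the longer C6-O5 distance at the transition state.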